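Notes to self on a four-centre fragmentation. The forecaster could see the structures, the list of bonds that change, the level and the medium; it could see no number from the calculation. The reaction is `C[C:2](=O)[C:9](C)=[C:8](N)[NH2:1]>>C[C:2](=O)[NH2:1].C[C:9]#[C:8]N`. The reactant `CC(=O)C(C)=C(N)N` gives two products, `CC(N)=O` and `CC#CN`.

What the drawings say. N1 is an amino nitrogen on C8, and C8 carries a second amino group. C8 is double-bonded to C9, and C9 carries a methyl group and the acetyl carbon C2. Between reactant and products, C2-N1 forms, C2-C9 breaks and C8-N1 breaks. The double bond between C8 and C9 is drawn as a triple bond in the product. The four reacting atoms C2, C9, C8 and N1 make a ring of four atoms at the transition state.

Now the forecast. The forecaster reasoned that a four-centre arrangement of this kind offers poor orbital overlap. It reasoned that the two bonds to be broken are strong, since the carbon-carbon bond was thought to be conjugated on both sides and the carbon-nitrogen bond was thought to carry partial double-bond character. The forecaster held that the push-pull conjugation of the reactant would be given up at the transition state. The forecaster judged the ynamine product to be high in energy, so the step should cost energy overall. The forecaster concluded that the transition state should therefore be late, with C2-C9 expected to be well stretched and C8-N1 expected to be largely broken. The forecaster thought that the carbonyl group and the second amino group would help a little, but it reasoned that they could not offset the cost of the four-centre geometry. On this reasoning it expected a high barrier.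

Next, the geometry of the saddle point. The calculation gives 1.56 Å for C2-N1 and 1.63 Å for C2-C9 and 2.18 Å for C8-N1 at the transition state. For the electronic picture, the bond orders are of Wiberg's kind, in the IAO basis and the charges are IAO charges, at B3LYP-D3(BJ)/def2-SVP on the data set's geometries. The calculation gives a bond order of 0.81 for C2-N1 at the transition state, a bond order of 0.73 for C2-C9 and a bond order of 0.26 for C8-N1. The bond that tightens shows a bond order of 1.94 for C8-C9. On how far each has come: C2-N1 has made 66% of its change in bond order, and C2-C9 has made 33% of its change in bond order. For the third bond, C8-N1 has made 78% of its change in bond order. Comparing the two breaking bonds: at the transition state, C8-N1 is further along than C2-C9. Over all of them, on average the three forming and breaking bonds stand at 59% of their change in bond order at the transition state.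

Now the energies. A note on convention: what follows is electronic energy at B3LYP-D3/TZVP in the gas phase wherever nothing else is named, with each barrier counted from the reactant as the data set optimised it on its own. The energies are the RGD1 data set's own, at B3LYP-D3/TZVP; the set assigned the saddle point to this reaction with a trained classifier and reports no path followed from it at a DFT level; bond orders and charges are ours, at B3LYP-D3(BJ)/def2-SVP on the data set's geometries. The calculation gives an 81.0 kcal/mol barrier in electronic energy at B3LYP-D3/TZVP in the gas phase (above the reactant as the data set optimised it on its own). For the balance of the two sides it gives a reaction energy of 39.7 kcal/mol in electronic energy at B3LYP-D3/TZVP in the gas phase (between the molecules of the two sides, each as the data set optimised it on its own). For the back reaction it gives a 41.3 kcal/mol reverse barrier in electronic energy at B3LYP-D3/TZVP in the gas phase (above the separate products, each as the data set optimised it on its own).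

Verdicts, one guess at a time. On the barrier: the blind forecast of 62.0 kcal/mol for the barrier in electronic energy at B3LYP-D3/TZVP in the gas phase (above the reactant as the data set optimised it on its own) came out 19.0 kcal/mol too low. On the position of the saddle point: the blind forecast that the transition state would be late does not hold: the saddle point is central. On the carbon-carbon bond: the blind forecast of 2.05 Å for C2-C9 at the transition state came out 0.42 Å too long. On the carbon-nitrogen bond: the forecast of 1.95 Å for C8-N1 came out 0.23 Å too short.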